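The bonds to be made in `C1CC1[N+:3](=[CH2:5])[O-:8].C/[CH:1]=[N:9]/C>>C[C@@H:1]1[CH2:5][N:3](C2CC2)[O:8][N:9]1C` are C5-C1 and O8-N9; what is broken is one link in each of two double bonds, as C5-N3 and C1-N9 each drop to a single bond. As drawn, from left to right, this step is a 1,3-dipolar cycloaddition of a nitrone to an imine. This way round is one of two ways in which these two partners could add; calculation alone does not settle which way such partners take in an experiment.

What is the nitrone? It is `[CH2:5]=[N+:3]([O-:8])C1CC1`. Its N3 carries a positive formal charge and its O8 a negative one. N3 holds three groups: the methylene end C5 by a double bond, O8 by a single bond, and a cyclopropyl group. C5 bears two hydrogens.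

What is the imine? It is `C/[CH:1]=[N:9]/C`, a partner with no formal charges. C1 is joined to N9 by a double bond and bears a methyl group and one hydrogen. N9 bears a methyl group.

What is the product? It is `C[C@@H:1]1[CH2:5][N:3](C2CC2)[O:8][N:9]1C`, a molecule with one five-membered ring made of the atoms C1, C5, N3, O8 and N9. O8 now stands between the two nitrogens, bonded to N3 and to N9. C1 is a stereocentre, drawn with one configuration. The formal charges of the nitrone are gone.

Each reaction energy is taken between the separate, relaxed molecules of the two sides; electronic energies in the gas phase are used throughout; only the level of the energy changes: the geometries are those of B3LYP-D3(BJ)/def2-SVP. From B3LYP-D3(BJ)/def2-SVP to ωB97M-V/def2-TZVP this step's reaction energy goes from 3.3 kcal/mol to -0.5 kcal/mol; that is a shift of -3.8 kcal/mol; the two levels give the reaction energy opposite signs. In this class, with 73 steps counted, the same change of level shifts the reaction energy by -2.9 kcal/mol in the median, by -5.4 kcal/mol to -1.5 kcal/mol in eight of ten; this step is not among those counted; it lies inside that span. With a further step of this class in hand, the class's rule gives its reaction energy at ωB97M-V/def2-TZVP as the one at B3LYP-D3(BJ)/def2-SVP less 2.9 kcal/mol, allowing 2.5 kcal/mol (how far the span above reaches from its median); that margin is on the change of level alone. On this step: 3.3 kcal/mol less 2.9 kcal/mol gives 0.4 kcal/mol, against -0.5 kcal/mol at ωB97M-V/def2-TZVP; the difference, 0.9 kcal/mol, is inside the margin.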